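What has to be made and broken in `C[C@H:8]1[CH:7]=[C:1](C2OCCO2)[CH2:9][N:6]=[N:4]1>>C/[CH:8]=[CH:7]/[C:1](C1OCCO1)=[CH2:9].[N:6]#[N:4]`?

The bonds to break are C8-N4 and C9-N6, and each of them ties a ring carbon to a ring nitrogen. As drawn, from left to right, this step is a retro-Diels-Alder loss of dinitrogen from a 3,6-dihydropyridazine to a diene.

The left side is a single molecule, a six-membered ring that runs C8, C7, C1, C9, N6, N4 and back to C8. It holds two double bonds, one between C7 and C1 and one between N6 and N4. C8 carries a methyl group and one hydrogen and is a stereocentre as drawn. C7 carries one hydrogen. C1 carries a dioxolane ring, attached through the carbon between that ring's two oxygen atoms. C9 is a methylene carbon with two hydrogens.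

The right side has two molecules. One is dinitrogen, made of N6 and N4, and N6-N4 rises to a triple bond. The other is an open-chain diene with C8, C7, C1 and C9 in a row. C8-C7 rises to a double bond, C1-C9 rises to a double bond, and C7-C1 drops to a single bond. Each bond of the right side joins atoms already bonded on the left. The methyl group on C8 and the atom C1 stand trans across the new double bond, and C9 is now a methylene end.

A reaction energy is the difference between the separate, relaxed molecules of the two sides; electronic energies in the gas phase are used throughout; the geometries come from B3LYP-D3(BJ)/def2-SVP and stay the same at both levels. For this step the calculation gives a reaction energy of -30.7 kcal/mol at B3LYP-D3(BJ)/def2-SVP and of -34.9 kcal/mol at ωB97M-V/def2-TZVP; the shift is -4.2 kcal/mol. In this class, with 345 steps counted, shifts run from -6.5 kcal/mol to -3.4 kcal/mol in eight cases of ten, with a median of -5.0 kcal/mol; this step, one of those counted, lies inside that span. With a further step of this class in hand, take 5.0 kcal/mol off the value at B3LYP-D3(BJ)/def2-SVP, and the result estimates that step's reaction energy at ωB97M-V/def2-TZVP, give or take 1.6 kcal/mol, that span's farthest reach from its median; the margin is on the shift between the two levels alone, not on how accurate either level is. Applied to this step, the rule turns -30.7 kcal/mol into -35.7 kcal/mol (less 5.0 kcal/mol); the calculation at ωB97M-V/def2-TZVP has -34.9 kcal/mol; the difference, 0.8 kcal/mol, is inside the margin.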